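Read from the drawing, `CO/[CH:9]=[CH:7]\[CH:5]=[CH2:3].N#C[C:4]#[CH:6]>>CO[C@@H:9]1[CH:7]=[CH:5][CH2:3][CH:6]=[C:4]1C#N` carries a methoxy group on C9 and a cyano group on C4, and both of these carbons are reacting atoms. As drawn, from left to right, this step is a Diels-Alder reaction with an alkyne as the dienophile. The left side holds two molecules. The diene `[CH2:3]=[CH:5]/[CH:7]=[CH:9]\OC` is an open chain of four carbons, C9, C7, C5 and C3, with double bonds at C7-C9 and C3-C5 joined by the single bond C5-C7; its methoxy oxygen and C5 stand cis across the C7-C9 double bond, and C3 is a methylene end. The alkyne `[CH:6]#[C:4]C#N` has a triple bond C4-C6, with one hydrogen on C6. The right side holds one molecule, `CO[C@@H:9]1[CH:7]=[CH:5][CH2:3][CH:6]=[C:4]1C#N`, a ring of six carbons with the methoxy and cyano groups on the neighbouring ring atoms C9 and C4. The new bonds are C3-C6 and C9-C4. C5-C7 rises to a double bond. C3-C5 and C7-C9 each drop to a single bond, and the triple bond C4-C6 drops to a double bond. C3 is a ring methylene, and C9, which bears one hydrogen, is drawn with a defined configuration. The comparison is of electronic energies in the gas phase; one set of geometries, optimised at B3LYP-D3(BJ)/def2-SVP, serves both levels; by reaction energy is meant the difference between the separate, relaxed molecules of the two sides. The reaction energy of this step is -60.3 kcal/mol at M06-2X/def2-TZVP, -63.6 kcal/mol at ωB97M-V/def2-TZVP; the shift is -3.3 kcal/mol. In this class, with 121 steps counted, shifts run from -5.1 kcal/mol to -3.3 kcal/mol in eight cases of ten, with a median of -4.1 kcal/mol; this step is among those counted and lies at the upper end of that span. With a further step of this class in hand, the estimate of the reaction energy at ωB97M-V/def2-TZVP is the value at M06-2X/def2-TZVP less 4.1 kcal/mol, with a margin of 1.0 kcal/mol (how far the span above reaches from its median); that margin is on the change of level alone. On this step: -60.3 kcal/mol less 4.1 kcal/mol gives -64.4 kcal/mol; the calculation at ωB97M-V/def2-TZVP has -63.6 kcal/mol, a gap of 0.8 kcal/mol, inside the margin.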